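`ClC=[C:8]=[O:1].O=[C:4]=[CH:7]C(F)(F)F`

Two bonds have to be made in this step: C7-C8 forms, and C4-O1 forms. No bond breaks outright, because C7-C4 drops to a single bond and C8-O1 drops to a single bond. Each of the forming bonds joins atoms of two ketenes, and the labels sort them by molecule. One molecule is chloroketene, `ClC=[C:8]=[O:1]`. Its central carbon is C8, which carries the oxygen O1 at one end and, at the other, a carbon bearing the chlorine atom and a hydrogen. The chlorine therefore sits next to a reacting atom, on a carbon that has no label. The other molecule is trifluoromethylketene, `O=[C:4]=[CH:7]C(F)(F)F`. Its central carbon is C4, which carries an unlabelled oxygen, and its substituted end is C7, which bears a hydrogen and the trifluoromethyl group. Here the group sits directly on a reacting atom.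

The product, `O=[C:4]1[O:1]/[C:8](=C\Cl)[C@H:7]1C(F)(F)F`, contains a four-membered ring with a single oxygen in it. Read round the ring, the atoms are C4, O1, C8 and C7. C4 keeps its unlabelled oxygen as the carbonyl oxygen of a cyclic ester, and O1 is now the ring oxygen, linking C4 to C8. C8 stands outside the lactone's carbonyl function as a vinylic ring carbon: its double bond points out of the ring to the carbon that still bears the chlorine and the hydrogen. The chlorine thus ends up on an exocyclic alkene carbon, one atom away from the ring. C7 is the saturated ring carbon between C4 and C8, drawn as a stereocentre, and it keeps its hydrogen and the trifluoromethyl group.

As drawn, this reaction is a [2+2] cycloaddition of two ketenes to a 4-alkylidene beta-lactone (the diketene type); a card of that class is counted over 35 such reactions that we have computed ourselves, each with a path that joins its two ends; all of them pair two monosubstituted ketenes, have an acceptor group, an alkyl group or a group bound through O, N, S or Se as their varied group, and have 11 to 14 non-hydrogen atoms in all. A barrier counts from the separated molecules; all energies are electronic, at ωB97M-V/def2-TZVP//B3LYP-D3(BJ)/def2-SVP in the gas phase. The card's median barrier is 18.5 kcal/mol, and eight of ten of its barriers lie between 11.2 kcal/mol and 25.5 kcal/mol. With each member left out in turn, the median of the others misses its barrier by 4.8 kcal/mol on the mean and comes within two kcal/mol for 26% of them. Left out in its turn, this reaction is given 18.4 kcal/mol. The barrier from the calculation itself is 21.5 kcal/mol. This barrier lies inside the span in which eight of ten of the card's barriers lie. At 3.1 kcal/mol too low, the estimate's miss is smaller than the card's mean error of 4.8 kcal/mol. At the saddle point, C7-C8: between 1.63 Å and 1.89 Å in eight of ten of the card's reactions, 1.72 Å by the card's estimate, 1.69 Å in the calculation; C4-O1: between 2.35 Å and 2.48 Å in eight of ten of the card's reactions, 2.41 Å by the card's estimate, 2.43 Å in the calculation. As judged by how far its bonds have changed, the saddle point is central.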